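`CC(=O)N(C)[c:5]1nc[cH:1][n:8][n:2]1.c1coc([C:6]#[CH:9])n1`

Two bonds have to be made, C5-C9 and C1-C6, and two have to be broken, C5-N2 and N8-C1, in the step `CC(=O)N(C)[c:5]1nc[cH:1][n:8][n:2]1.c1coc([C:6]#[CH:9])n1>>CC(=O)N(C)[c:5]1nc[cH:1][c:6](-c2ncco2)[cH:9]1.[N:8]#[N:2]`.

The step drawn here, read from left to right, is a Diels-Alder reaction of a triazine or pyridazine with an alkyne in which dinitrogen leaves in the same kinetic step.

From the saddle point the path followed at this level leads down to the aromatic ring and dinitrogen and passes the bicyclic adduct's geometry without stopping at a minimum.

What is the molecule that loses its nitrogen pair? It is a triazine: a six-membered ring of three nitrogens and three carbons, with N2 and N8 adjacent. C5 stands between N2 and the third ring nitrogen. C1 is bonded to N8 and carries a hydrogen, and the remaining ring carbon, also with a hydrogen, links C1 to that third nitrogen.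

What sits on C5? An amide nitrogen, which bears a methyl group and an acetyl group.

What is the partner? A terminal alkyne, with C6 and C9 as its two triple-bonded carbons. C9 carries a hydrogen. C6 carries an oxazole ring, attached through the ring carbon that lies between the oxygen and the nitrogen of the oxazole.

Which end of the alkyne meets which ring carbon? The new bond C5-C9 joins the alkyne carbon with the hydrogen to the ring carbon with the amide nitrogen. The new bond C1-C6 joins the alkyne carbon with the oxazole to C1.

What stands on the right? One molecule is dinitrogen, N8 and N2 joined by a triple bond. The other is a pyridine, a six-membered ring with one nitrogen, which runs from C5 through C9, C6, C1 and the remaining carbon to the third nitrogen of the triazine, now its only ring nitrogen. C6-C9, a triple bond on the left, is a ring bond here, and C9 stands between C5 and C6.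

Electronic energies in the gas phase are used throughout; by reaction energy is meant the difference between the separate, relaxed molecules of the two sides; the geometries come from B3LYP-D3(BJ)/def2-SVP and stay the same at both levels.

The reaction energy of this step is -101.8 kcal/mol at B3LYP-D3(BJ)/def2-SVP, -101.4 kcal/mol at B3LYP-D3(BJ)/def2-TZVP: a shift of +0.4 kcal/mol.

Among the 156 steps counted for this class, the same change of level shifts the reaction energy by +1.0 kcal/mol in the median, by 0.0 kcal/mol to +1.7 kcal/mol in eight of ten; this step is among those counted and lies inside that span.

With a further step of this class in hand, the class's rule gives its reaction energy at B3LYP-D3(BJ)/def2-TZVP as the one at B3LYP-D3(BJ)/def2-SVP plus 1.0 kcal/mol, give or take 1.0 kcal/mol (how far the span above reaches from its median); that margin is on the change of level alone.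

On this step: -101.8 kcal/mol plus 1.0 kcal/mol gives -100.8 kcal/mol; the value computed at B3LYP-D3(BJ)/def2-TZVP is -101.4 kcal/mol; 0.6 kcal/mol apart, inside the margin.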